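Look at what sits on the reacting atoms in `c1ccc([CH:9]=[N+:1]=[N-:8])cc1` and `CC[C:7]#[CH:6]`. C9 carries a phenyl group and one hydrogen and is double-bonded to N1, and N1 is bonded to the terminal N8. Across the triple bond, C6 carries a hydrogen and C7 carries an ethyl group. Each of C9 and N8 must bond to a carbon of that triple bond. How many ways are there to pair them? Two.

One way is `c1ccc([CH:9]=[N+:1]=[N-:8])cc1.CC[C:7]#[CH:6]>>CC[C:7]1=[CH:6][C@H:9](c2ccccc2)[N:1]=[N:8]1`. Here C9-C6 forms and N8-C7 forms, and the ethyl-bearing carbon ends up bonded to nitrogen. Call this the substituted carbon at nitrogen path. The other way is `c1ccc([CH:9]=[N+:1]=[N-:8])cc1.CC[C:7]#[CH:6]>>CC[C:7]1=[CH:6][N:8]=[N:1][C@H:9]1c1ccccc1`. Now C9-C7 forms and N8-C6 forms, and the ethyl-bearing carbon ends up bonded to the phenyl-bearing carbon. Call this the substituted carbon at carbon path. On either path C9-N1 drops to a single bond, and the triple bond between C6 and C7 becomes a double bond.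

What would you expect from the structures alone? The forecaster reasoned that the filled frontier orbital of the diazo molecule would sit mainly on C9. It reasoned, probably mistakenly, that the ethyl group would push electron density onto C7 and leave the large lobe of the empty orbital on C6; in the usual picture an alkyl group pushes π density towards the far carbon, C6, and leaves the empty orbital, if anything, larger on C7. On the forecaster's premise, large lobe on large lobe would then pair C9 with C6. The forecaster thought that ethyl and phenyl would also sit badly on neighbouring atoms. The forecaster expected that the substituted carbon at nitrogen path would have the lower barrier.

Now the energies: unless the sentence names something else, read every energy as electronic energy at ωB97M-V/def2-TZVP on geometries from B3LYP-D3(BJ)/def2-SVP in the gas phase and every barrier as measured from the separated molecules. The blind forecast that the substituted carbon at nitrogen path would have the lower barrier does not hold: the barrier in electronic energy above the separated molecules at ωB97M-V/def2-TZVP//B3LYP-D3(BJ)/def2-SVP in the gas phase on the substituted carbon at carbon path, 17.1 kcal/mol, and that on the substituted carbon at nitrogen path, 16.9 kcal/mol, are about the same. The barrier in electronic energy above the separated molecules at ωB97M-V/def2-TZVP//B3LYP-D3(BJ)/def2-SVP in the gas phase of the substituted carbon at nitrogen path and that of the substituted carbon at carbon path lie 0.2 kcal/mol apart, which counts as about the same. The substituted carbon at nitrogen path and the substituted carbon at carbon path lie too close to name a winner.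

What do the two saddle points look like? In both transition states the reacting atoms form a ring of five atoms. Take the pairing of C9 with C6: its saddle point shows lengths of 2.23 Å for C9-C6 and 2.31 Å for N8-C7 at the transition state of the substituted carbon at nitrogen path. For the pairing of C9 with C7, the optimised structure has lengths of 2.27 Å for C9-C7 and 2.24 Å for N8-C6 at the transition state of the substituted carbon at carbon path.

You need two terms for what comes next: by bond order is meant the Wiberg bond order in the IAO basis, by charge the IAO charge, at B3LYP-D3(BJ)/def2-SVP. How far have the new bonds come? The transition state is early in both paths. And the balance between the two new bonds? At the transition state of the substituted carbon at carbon path, C9-C7 and N8-C6 are about equally far along. Turn now to the ends of the diazo chain, C9 and N8. The two paths are about the same in the charge on C9 and the charge on N8, all at the transition state.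

What do you have at the end of each path? The products are `CCC1=C[C@H](c2ccccc2)N=N1` and `CCC1=CN=N[C@H]1c1ccccc1`, each a five-membered ring. Set the two side by side. The reaction energy in electronic energy between the separate, relaxed molecules of the two sides at ωB97M-V/def2-TZVP//B3LYP-D3(BJ)/def2-SVP in the gas phase on the substituted carbon at carbon path, -53.0 kcal/mol, and that on the substituted carbon at nitrogen path, -53.4 kcal/mol, are about the same.

Take one last look at the barriers. The barrier in electronic energy above the separated molecules at B3LYP-D3(BJ)/def2-SVP in the gas phase on the substituted carbon at carbon path, 13.6 kcal/mol, and that on the substituted carbon at nitrogen path, 13.5 kcal/mol, are about the same.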